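How far along its path does the saddle point of this step lie, and where does that put it among steps of its kind?

Begin with the groups at the reacting atoms, as the drawing gives them: `O=[C:9]=[CH:3]F.CC[CH:5]=[O:6]>>CC[C@@H:5]1[C@H:3](F)[C:9](=O)[O:6]1`. In the molecule `O=[C:9]=[CH:3]F`, C3 bears a fluorine atom and a hydrogen atom, and a double bond joins it to C9. C9 has one other neighbour, its own oxygen atom, to which it is also double-bonded; it carries no hydrogen atom. In the molecule `CC[CH:5]=[O:6]`, C5 bears a hydrogen atom and an ethyl group, and a double bond joins it to O6. The ethyl group is attached through its methylene carbon, which stands right next to C5. O6 has C5 as its one neighbour.

As drawn, from left to right, this step is a [2+2] cycloaddition of a ketene with a carbonyl compound to a beta-lactone.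

Now trace the atoms across the arrow. The product `CC[C@H:5]1[O:6][C:9](=O)[C@H:3]1F` contains a four-membered ring. Going round it from C5, you meet C3, then C9, then O6, and O6 is bonded back to C5. Two bonds form. The new bond C3-C5 joins the carbon bearing fluorine to the carbon bearing the ethyl group. The new bond C9-O6 joins the carbon of the ketene to the oxygen of the carbonyl compound. C3-C9 drops to a single bond, and C5-O6 drops to a single bond. Each partner thus gives up one double bond, and no bond is drawn as broken.

Count the neighbours to check this. C3 goes from three neighbours to four: fluorine, hydrogen, C9 and C5. C5 also goes from three to four: the ethyl group, hydrogen, O6 and C3. C9 goes from two neighbours to three and keeps its double bond to its outer oxygen atom, which becomes the carbonyl oxygen of the lactone. O6 goes from one neighbour to two. In the product, fluorine and the ethyl group stand on adjacent ring carbons, each of which carries four different groups, and the drawing fixes the configuration at both.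

A bond's progress is the share made of its change in Wiberg bond order from end to end of the path; the energies, electronic, in the gas phase, at B3LYP-D3(BJ)/def2-SVP, count from the complex of the two partners. This step's barrier is 18.5 kcal/mol and its reaction energy -39.7 kcal/mol. At the saddle point C3-C5 measures 2.48 Å (bond order 0.29) and C9-O6 measures 1.59 Å (bond order 0.62). At the saddle point the two forming bonds have come 44% of their way on the mean; its class, 342 steps computed alike, has a median of 34%, with eight of ten from 29% to 41%: this step lies over the upper end of that span. These steps split at their median reaction energy, -30.7 kcal/mol: the more downhill half has its saddle points at a median of 32%, the other half at 36%: 4 points apart, the more downhill half the less far along, but step by step the tie is weak (a correlation of +0.33 between reaction energy and progress; under +0.50): in this class the two halves do not part clearly; this step is of the more downhill half. Its class beside two others computed alike, in the order of their median reaction energies; each gives that median and the median of how far the bonds have come at the saddle points: a 1,3-dipolar cycloaddition of a nitrile oxide to an alkene, 1,461 steps: -34.6 kcal/mol, 26%; this step's class, 342 steps: -30.7 kcal/mol, 34%; a [2+2] cycloreversion of a beta-lactone to a ketene and a carbonyl compound, 143 steps: +25.4 kcal/mol, 62%. In this step's class the bonds have come within 7 points of the class's median in eight of ten or more of the steps: so much to allow for on a next step of the class. At the more reliable ωB97M-V/def2-TZVP the median reaction energy for the 1,3-dipolar cycloaddition of a nitrile oxide to an alkene would be about -45 kcal/mol in place of -34.6 kcal/mol.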